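What does it cost to join the two carbons that meet in this step, and how close do they stand at the saddle point? The drawing comes first: `c1[nH]c2c(c1[C@H]([C@H]1C(N=C(O1)NC)=O)[CH2:9])cccc2.N#C[CH:5]=[CH2:1]>>C1(O[C@@H]([C@H]([CH2:9][CH2:1][CH:5]C#N)c2c3c([nH]c2)cccc3)C(=O)N=1)NC`. What happens here is an attack of a carbon radical on an alkene with an acceptor group.

What can be read off with confidence? In the substrate the unpaired electron sits on C9, a methylene end. The neighbouring carbon carries an indole and a ring. That ring is five-membered, with oxygen and nitrogen among its atoms. In the acrylonitrile, C1 is the unsubstituted end of the alkene and C5 bears the cyano group. C9-C1 is the new bond. C1-C5 falls to a single bond, and the product has its unpaired electron on C5, next to the cyano group. The drawn structures say nothing about how these two changes stand at the transition state, and each has to be asked about in turn.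

How far apart are the two carbons of the new bond there? The computation finds C9-C1 measuring 2.34 Å in the transition state, beside C9-C1 measuring 1.53 Å in the path's last minimum. And how much has the alkene bond stretched? Three lengths are needed to judge that: C1-C5 at 1.33 Å at the path's reactant end, C1-C5 at 1.35 Å at the saddle point and C1-C5 at 1.49 Å at the product end.

The cost needs a stated convention: gas-phase electronic energy is meant, measured from the partners' complex. The source of the energies and coordinates is OrbMol v2, a neural network potential. So how high is the climb? This step has a barrier that comes to 5.3 kcal/mol. And where does the step come out? The calculation finds a -31.4 kcal/mol reaction energy from one end of the path to the other. The start is one located arrangement of the partners, in one conformer, which need not be the lowest. The potential approximates ωB97M-V in def2-TZVPD.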